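`C[C:8](C)=[CH:5][CH:1]=[O:2].c1coc([CH:6]=[CH2:9])c1`

Six reacting atoms form the ring in which the bonds change: O2, C1, C5 and C8 from one molecule, C9 and C6 from the other. The step as drawn is `C[C:8](C)=[CH:5][CH:1]=[O:2].c1coc([CH:6]=[CH2:9])c1>>C[C:8]1(C)[CH:5]=[CH:1][O:2][C@H:6](c2ccco2)[CH2:9]1`. The step drawn here, read from left to right, is a hetero-Diels-Alder reaction of a heterodiene with an alkene.

What do the structures demand? In the aldehyde `C[C:8](C)=[CH:5][CH:1]=[O:2]`, O2 is double-bonded to C1, C1 is joined to C5, and C5 is double-bonded to C8, which carries two methyl groups. In `[CH2:9]=[CH:6]c1ccco1`, C6 carries the furan ring and is double-bonded to the methylene end C9. Two new bonds close the ring: C8-C9 forms and O2-C6 forms. C1-O2 drops to a single bond, C8-C5 drops to a single bond, C9-C6 drops to a single bond, and C5-C1 rises to a double bond. The transition state is exo.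

How high does that saddle point stand, and what is its height counted from? Energies are given in electronic energy at ωB97M-V/def2-TZVP//B3LYP-D3(BJ)/def2-SVP in the gas phase and a barrier is counted from the separated molecules, unless something else is named. On that footing the calculation gives a barrier of 25.1 kcal/mol in electronic energy above the separated molecules at ωB97M-V/def2-TZVP//B3LYP-D3(BJ)/def2-SVP in the gas phase.

Is there another starting point? The two molecules can settle into a complex, and that minimum at the reactant end of the path is a starting point of its own. Counted from there, the same saddle point has a barrier of 30.4 kcal/mol in electronic energy above the complex of the two partners at ωB97M-V/def2-TZVP//B3LYP-D3(BJ)/def2-SVP in the gas phase. How far apart do the two zeros lie at the level of the geometries? Counted from the complex of the two partners the barrier in electronic energy at B3LYP-D3(BJ)/def2-SVP in the gas phase is 6.9 kcal/mol higher than counted from the separated molecules. The depth of the complex is no sharp number here: in a double-zeta basis close partners borrow each other's basis functions, and that lowers both the complex and the transition state by a few kcal/mol against the separated molecules.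

What happens when the structures stay as they are and the level changes? With the saddle point and the minima on both sides kept as optimised at B3LYP-D3(BJ)/def2-SVP, the barrier in electronic energy above the separated molecules in the gas phase comes to 18.3 kcal/mol at B3LYP-D3(BJ)/def2-SVP, 17.9 kcal/mol at B3LYP-D3(BJ)/6-31G(d), 25.7 kcal/mol at ωB97X-D/def2-TZVP and 25.1 kcal/mol at ωB97M-V/def2-TZVP. How far does each shift go against the level of the geometries? Set against B3LYP-D3(BJ)/def2-SVP, B3LYP-D3(BJ)/6-31G(d)//B3LYP-D3(BJ)/def2-SVP moves the barrier, counted from the separated molecules, by 0.4 kcal/mol: the two values count as about the same; both barriers are in electronic energy in the gas phase. Set against B3LYP-D3(BJ)/def2-SVP, ωB97X-D/def2-TZVP//B3LYP-D3(BJ)/def2-SVP raises the barrier, counted from the separated molecules, by 7.4 kcal/mol; both barriers are in electronic energy in the gas phase.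

The medium comes next. Does a continuum around the molecules move the barrier, and how far? For acetonitrile, at B3LYP-D3(BJ)/def2-SVP, in electronic energy, a conductor-like polarizable continuum model of acetonitrile in place of the gas phase raises the barrier, counted from the separated molecules, by 1.1 kcal/mol, and at B3LYP-D3(BJ)/def2-SVP, in electronic energy, the SMD (solvation model based on density) continuum model of acetonitrile in place of the gas phase raises the barrier, counted from the separated molecules, by 1.4 kcal/mol. For toluene, at B3LYP-D3(BJ)/def2-SVP, in electronic energy, a conductor-like polarizable continuum model of toluene in place of the gas phase moves the barrier, counted from the separated molecules, by 0.6 kcal/mol: the two values count as about the same, and at B3LYP-D3(BJ)/def2-SVP, in electronic energy, the SMD (solvation model based on density) continuum model of toluene in place of the gas phase raises the barrier, counted from the separated molecules, by 1.4 kcal/mol.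

Where does the step lead? The ring closure has a reaction energy of -20.7 kcal/mol in electronic energy between the minima at the two ends of the path at ωB97M-V/def2-TZVP//B3LYP-D3(BJ)/def2-SVP in the gas phase. The same path shows a reaction energy of -15.2 kcal/mol in electronic energy between the minima at the two ends of the path at B3LYP-D3(BJ)/def2-SVP in the gas phase.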